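What sits on the reacting atoms? In the diene `[CH2:5]=[CH:6][C:1](=[CH2:3])CC` the inner carbon C1 carries an ethyl group, while C6 and the two ends C3 and C5 carry only hydrogen. In the acrylate `[CH2:8]=[CH:7]C(=O)OC` the methyl ester group stands on C7, and C8 is an unsubstituted methylene end.

What has to happen? The product `CC[C:1]1=[CH:6][CH2:5][C@H:7](C(=O)OC)[CH2:8][CH2:3]1` is a cyclohexene. C5-C7 forms and C3-C8 forms. C6-C1 rises to a double bond. C5-C6 drops to a single bond, C1-C3 drops to a single bond, and C7-C8 drops to a single bond. The reacting atoms form a ring of six atoms at the saddle point, which is the exo one, with the ester carbonyl group s-cis to the C7-C8 double bond.

How high would one place the climb from the structures alone? The forecaster reasoned that the ethyl group pushes electron density toward C3 and that the ester group pulls density away from C8. It reasoned that these two substituents narrow the frontier orbital gap, so the barrier should lie somewhat below that of the unsubstituted parent pair. The forecaster thought that the exo arrangement would cost a little against endo. For the reaction energy, the forecaster argued that trading two pi bonds for two sigma bonds should release a great deal of energy, and that the alkyl group on the new double bond should add a little.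

A convention comes before any number: energies are given in electronic energy at ωB97M-V/def2-TZVP//B3LYP-D3(BJ)/def2-SVP in the gas phase, unless something else is named, and a barrier is counted from the separated molecules. For this saddle point the calculation finds a 17.4 kcal/mol barrier in electronic energy above the separated molecules at ωB97M-V/def2-TZVP//B3LYP-D3(BJ)/def2-SVP in the gas phase. On the height of the climb, the blind forecast of 19.0 kcal/mol for the barrier in electronic energy above the separated molecules at ωB97M-V/def2-TZVP//B3LYP-D3(BJ)/def2-SVP in the gas phase lies 1.6 kcal/mol over the calculated value and counts as a hit. The two sides of the equation are linked by a reaction energy in electronic energy between the separate, relaxed molecules of the two sides at ωB97M-V/def2-TZVP//B3LYP-D3(BJ)/def2-SVP in the gas phase that comes to -47.0 kcal/mol. The blind forecast of -40.0 kcal/mol for the reaction energy in electronic energy between the separate, relaxed molecules of the two sides at ωB97M-V/def2-TZVP//B3LYP-D3(BJ)/def2-SVP in the gas phase lies 7.0 kcal/mol over the calculated value.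

What becomes of the same saddle point in other kinds of energy? With the vibrational ground level included, going from electronic energy to electronic energy with zero-point energy at B3LYP-D3(BJ)/def2-SVP in the gas phase raises the barrier, counted from the separated molecules, by 1.6 kcal/mol. The enthalpy of activation is the enthalpy of the transition state minus that of the starting point, that is, the electronic difference with zero-point and thermal terms included. Here going from electronic energy to enthalpy at B3LYP-D3(BJ)/def2-SVP in the gas phase moves the barrier, counted from the separated molecules, by 1.0 kcal/mol, which counts as about the same. In free energy the harmonic treatment yields a 31.6 kcal/mol barrier in free energy (harmonic, 1 atm) above the separated molecules at ωB97M-V/def2-TZVP//B3LYP-D3(BJ)/def2-SVP in the gas phase. Treating the low modes after Grimme leaves a 32.7 kcal/mol barrier in free energy (low modes after Grimme, 1 atm) above the separated molecules at ωB97M-V/def2-TZVP//B3LYP-D3(BJ)/def2-SVP in the gas phase. Changing the standard state of that last kind leads to a 30.8 kcal/mol barrier in free energy (low modes after Grimme, 1 M) above the separated molecules at ωB97M-V/def2-TZVP//B3LYP-D3(BJ)/def2-SVP in the gas phase.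

From where else can the count start? The two partners form a complex, and from it the climb is a 19.1 kcal/mol barrier in electronic energy above the complex of the two partners at ωB97M-V/def2-TZVP//B3LYP-D3(BJ)/def2-SVP in the gas phase. In free energy the same zero goes with a 22.3 kcal/mol barrier in free energy (low modes after Grimme, 1 atm) above the complex of the two partners at ωB97M-V/def2-TZVP//B3LYP-D3(BJ)/def2-SVP in the gas phase. At the level of the geometry, counted from the complex of the two partners the barrier in electronic energy at B3LYP-D3(BJ)/def2-SVP in the gas phase is 3.1 kcal/mol higher than counted from the separated molecules. One caution: in a basis of this size each partner borrows the other's basis functions once the two are close, which lowers the complex and the transition state by a few kcal/mol against the separated molecules (basis-set superposition).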